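`Clc1ccc(/[CH:1]=[S+:4]/[O-:3])cc1.C[C:8]#[C:9]CC#N`

Five atoms make up the ring in which the bonds change: C1, S4 and O3 from one molecule, C8 and C9 from the other. The whole step is drawn as `Clc1ccc(/[CH:1]=[S+:4]/[O-:3])cc1.C[C:8]#[C:9]CC#N>>C[C:8]1=[C:9](CC#N)[O:3][S:4][C@H:1]1c1ccc(Cl)cc1`.

The sulfur partner is `[O-:3]/[S+:4]=[CH:1]/c1ccc(Cl)cc1`. In it, carbon C1 is double-bonded to sulfur S4, and S4 carries oxygen O3. As drawn, S4 has a formal plus charge and O3 a formal minus charge. C1 bears one hydrogen and a phenyl ring with a chlorine para to C1. Across the double bond, that ring stands trans to O3.

The other partner is the alkyne `C[C:8]#[C:9]CC#N`, with no hydrogen on either end of its triple bond. C8 carries a methyl group. C9 carries a methylene, and that methylene carries the cyano group.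

Two bonds form in the same step: C1-C8 joins the hydrogen-bearing carbon to the methyl end of the triple bond, and O3-C9 joins the oxygen to the end with the cyanomethyl group. C1-S4 drops to a single bond, and C8-C9 drops from a triple to a double bond.

The product is `C[C:8]1=[C:9](CC#N)[O:3][S:4][C@H:1]1c1ccc(Cl)cc1`, a neutral five-membered ring with sulfur and oxygen as neighbours. Going round it, O3 is joined to S4, S4 to C1, C1 to C8, C8 to C9, and C9 back to O3. The methyl group stays on C8, which is a ring neighbour of C1. The cyanomethyl group stays on C9, next to the ring oxygen. The hydrogen and the chlorophenyl group stay on C1, next to the ring sulfur, and C1 is drawn as a stereocentre. The chlorine and the cyano group stand outside the ring.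

For this reaction's class there is a card, counted over 39 reactions that we computed ourselves; as drawn, each is a 1,3-dipolar cycloaddition of a sulfine (a thiocarbonyl oxide) to an alkyne, and each has a path that joins its two ends; all of them pair a thiocarbonyl S-oxide with an internal alkyne, and vary in the group trans to the oxygen on the thiocarbonyl S-oxide's hydrogen-bearing carbon and in the group on the triple bond across from the methyl group; of this reaction the same holds, and the card was counted without it. At ωB97M-V/def2-TZVP//B3LYP-D3(BJ)/def2-SVP in the gas phase, all energies are electronic; a barrier counts from the separated molecules. On the card the middle eight tenths of the barriers run from 17.9 kcal/mol to 24.1 kcal/mol, around a median of 21.2 kcal/mol: that median is the estimate for this reaction. How far such an estimate carries, the members show: left out in turn and given the median of the others, they are missed by 2.0 kcal/mol on the mean; for 49% of them the estimate lies within two kcal/mol. This reaction's calculated barrier is 17.8 kcal/mol. That lies at the lower edge of the span of the card's middle eight tenths. The estimate came out 3.4 kcal/mol too high, a miss larger than the card's mean error of 2.0 kcal/mol. At the saddle point, for C1-C8 eight of ten of the card's reactions have 2.16 Å to 2.31 Å; their median, the estimate, is 2.28 Å, and the calculation gives 2.25 Å, 0.03 Å from it; for O3-C9 eight of ten of the card's reactions have 2.09 Å to 2.28 Å; their median, the estimate, is 2.20 Å, and the calculation gives 2.11 Å, 0.09 Å from it. C1-C8 is the longer of the two forming bonds in the card's estimate and in the calculation alike. Judged by how far the bond changes have come, the transition state is early.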